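Which groups stand on the reacting atoms here, and which bonds are new in the product?

The groups can be read straight from the drawing: `N#CC[C:5]#[N+:7][S-:8].CO[C@@H](C)[CH:2]=[O:1]>>CO[C@@H](C)[C@@H:2]1[S:8][N:7]=[C:5](CC#N)[O:1]1`. As drawn, from left to right, this step is a 1,3-dipolar cycloaddition of a nitrile sulfide to a carbonyl group.

On the left, `N#CC[C:5]#[N+:7][S-:8]` is an open chain. C5 bears a cyanomethyl group and is triple-bonded to N7, and N7 is bonded to the terminal S8. N7 carries a formal plus charge and S8 a formal minus charge.

Its partner, `CO[C@@H](C)[CH:2]=[O:1]`, is an aldehyde: C2 bears a hydrogen and is double-bonded to O1. The carbon next to C2 bears a methoxy group and a methyl group, and its configuration is drawn.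

On the right stands one neutral molecule, `CO[C@@H](C)[C@H:2]1[O:1][C:5](CC#N)=[N:7][S:8]1`, built on a five-membered ring of one oxygen, one sulfur, one nitrogen and two carbons. The new bonds are C5-O1 and S8-C2. O1-C2 drops to a single bond. On this side C5 is double-bonded to N7. C5 now bears O1, N7 and the cyanomethyl group. C2 bears a hydrogen, O1, S8 and the methoxy-bearing carbon, and its configuration is drawn too. The formal charges on N7 and S8 are gone.

By reaction energy is meant the difference between the separate, relaxed molecules of the two sides; all energies are electronic energies in the gas phase; the geometries come from B3LYP-D3(BJ)/def2-SVP and stay the same at both levels. The reaction energy of this step is -42.2 kcal/mol at B3LYP-D3(BJ)/def2-SVP, -39.3 kcal/mol at B3LYP-D3(BJ)/def2-TZVP; that is a shift of +2.9 kcal/mol. In this class, with 63 steps counted, the median shift is +2.9 kcal/mol and eight of ten fall between +2.2 kcal/mol and +3.5 kcal/mol; this step is among those counted and lies inside that span. Given a further step of the class, the estimate of the reaction energy at B3LYP-D3(BJ)/def2-TZVP is the value at B3LYP-D3(BJ)/def2-SVP plus 2.9 kcal/mol; the margin is 0.7 kcal/mol, that span's farthest reach from its median; that margin is on the change of level alone. Worked on this step, -42.2 kcal/mol plus 2.9 kcal/mol makes -39.3 kcal/mol: the value at B3LYP-D3(BJ)/def2-TZVP, to the tenth. For steps of this kind the more reliable ωB97M-V/def2-TZVP puts the reaction energy about 11 kcal/mol lower than B3LYP-D3(BJ)/def2-TZVP does, which would make it about -50 kcal/mol for this step.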